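`CC(C)[c:1]1nc[cH:2][n:5][n:6]1.c1coc([C:4]#[CH:3])c1`

Look at four bonds: C1-C4 and C2-C3 have to be made, and C1-N6 and N5-C2 have to be broken, all in `CC(C)[c:1]1nc[cH:2][n:5][n:6]1.c1coc([C:4]#[CH:3])c1>>CC(C)[c:1]1nc[cH:2][cH:3][c:4]1-c1ccco1.[N:5]#[N:6]`. As drawn, from left to right, this step is a Diels-Alder reaction of a triazine or pyridazine with an alkyne in which dinitrogen leaves in the same kinetic step. From the saddle point the path followed at this level leads down to the aromatic ring and dinitrogen and passes the bicyclic adduct's geometry without stopping at a minimum.

What are the two molecules? One is a six-membered ring of three carbons and three nitrogens. Four of its atoms carry labels: C1, C2, N5 and N6. The other two are a nitrogen and a carbon with its hydrogen. What sits on C1? An isopropyl group, and C1 is bonded in the ring to N6 and to the unlabelled nitrogen. C2 carries a hydrogen and is bonded in the ring to N5 and to the unlabelled carbon. N5 and N6 are bonded to each other and link C1 to C2 along one side of the ring, and the unlabelled pair links them along the other side.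

The other molecule is an alkyne, with a triple bond between C3 and C4. C3 is the terminal carbon and bears a hydrogen. C4 bears a furan ring, attached through the ring carbon next to the oxygen.

What becomes of N5 and N6? With C1-N6 and N5-C2 broken, that pair has no tie left to the ring and leaves as dinitrogen.

And what is new in the product? A six-membered pyridine ring, whose one nitrogen is the unlabelled one. C3-C4 is now a bond of that ring. C1 bears the isopropyl group, C4 right next to it bears the furan ring, and C2 and C3 each bear a hydrogen.

The geometries come from B3LYP-D3(BJ)/def2-SVP; the barriers, electronic energies in the gas phase, count from the separated molecules. At B3LYP/def2-SVP this step's barrier is 29.6 kcal/mol, at B3LYP-D3(BJ)/def2-SVP 18.9 kcal/mol: a move by -10.7 kcal/mol. The moves of 296 steps computed alike in its class have the median -10.0 kcal/mol; eight of ten moves range from -11.9 kcal/mol to -8.5 kcal/mol: this step lies inside that span. The class's median added to the barrier at B3LYP/def2-SVP estimates the barrier at B3LYP-D3(BJ)/def2-SVP for a next step computed alike, 1.9 kcal/mol being the allowance: among the steps counted the allowance covered eight of ten or more. With no median added, this step's two barriers, 29.6 kcal/mol and 18.9 kcal/mol, are 10.7 kcal/mol apart; the sum comes to 19.6 kcal/mol with the median, 0.7 kcal/mol away: within the allowance. The 296 steps counted include this step.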